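Given only `c1cc[c:2]([N+:3]#[C-:7])c(C2CCCC2)c1>>c1cc[c:2]([C:7]#[N:3])c(C2CCCC2)c1`, the eye goes to the aryl carbon C2, which sits on N3 on the left of the arrow and on C7 on the right. As drawn, from left to right, this step is a rearrangement of an isocyanide to a nitrile. C2-N3 breaks and C2-C7 forms in this step. N3 and C7 stay joined on both sides of the arrow. On the left N3 carries the formal positive charge and C7 the formal negative charge, and on the right neither atom carries one. The benzene ring and the five-membered cyclopentyl ring appear unchanged in the two structures.

The forecaster pictured a shift through a bridged arrangement with C2 spanning N3 and C7. The forecaster reasoned that the nitrogen-carbon triple bond would stay largely intact during the shift. The aryl ring should help the bridged arrangement by spreading the partial positive character on the migrating carbon. The forecaster judged the ortho cyclopentyl group too remote to take part directly. The forecaster mistakenly thought that the group might twist the isocyano group out of conjugation and so lower the barrier marginally, but the isocyano group is linear and cannot be twisted in this way. The forecaster expected a barrier a little below that of the unsubstituted aryl case. The bridged arrangement was expected to be close to symmetric, with both distances intermediate between a full bond and a nonbonded contact. The forecaster reasoned that C2-C7 would be slightly longer than C2-N3, since a carbon-carbon bond should be intrinsically longer than a carbon-nitrogen bond. The forecaster concluded that the transition state would be central, and it named a distance for each of the two bonds.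

The structures themselves come next. The calculation locates a saddle point with a single imaginary frequency of 378i cm-1. The motion in that mode divides between the two bonds: C2-N3 makes up 84% of the stretching of the two forming and breaking bonds in the imaginary mode, and C2-C7 makes up 16% of the stretching of the two forming and breaking bonds in the imaginary mode. Along the path the bonds change in one stage.

The breaking bond enters with a C2-N3 distance of 1.39 Å at the reactant end of the path, and the saddle point shows a C2-N3 distance of 1.79 Å at the transition state. The forecast of 1.80 Å for C2-N3 came out 0.01 Å too long, which counts as a hit. For the new bond, the optimised structures give a C2-C7 distance of 1.44 Å at the product end of the path and a C2-C7 distance of 1.64 Å at the transition state. The forecast of 1.85 Å for C2-C7 came out 0.21 Å too long.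

The electronic structure of the saddle point adds a second measure. By bond order is meant the Wiberg bond order in the IAO basis, by charge the IAO charge, at B3LYP-D3(BJ)/def2-SVP. The saddle point carries a C2-C7 bond order of 0.69 at the transition state and a C2-N3 bond order of 0.45. Expressed as progress, C2-C7 stands at 62% of its change in bond order, and C2-N3 stands at 59% of its change in bond order. On average the two forming and breaking bonds stand at 61% of their change in bond order, alongside a synchronicity of 0.98 at the transition state. On the look of the saddle point, the blind forecast that the transition state would be central does not hold: the transition state is late.

The energies remain. What follows is electronic energy at PBE0-D3(BJ)/def2-TZVP on geometries from B3LYP-D3(BJ)/def2-SVP in the gas phase wherever nothing else is named, with each barrier counted from the minimum at the reactant end of the path. The two ends of the path are separated by a -21.6 kcal/mol reaction energy in electronic energy between the minima at the two ends of the path at PBE0-D3(BJ)/def2-TZVP//B3LYP-D3(BJ)/def2-SVP in the gas phase. The surrounding medium enters next. Going from the gas phase to the SMD (solvation model based on density) continuum model of toluene at B3LYP-D3(BJ)/def2-SVP, in electronic energy, moves the barrier, counted from the reactant at its lowest located minimum, by 0.2 kcal/mol, which counts as about the same. Going from the gas phase to the SMD (solvation model based on density) continuum model of acetonitrile at B3LYP-D3(BJ)/def2-SVP, in electronic energy, moves the barrier, counted from the reactant at its lowest located minimum, by 0.4 kcal/mol, which counts as about the same. The choice of functional and basis set is the remaining question for the climb. Keeping the structures of the saddle point and of the minima on both sides as B3LYP-D3(BJ)/def2-SVP gave them, the barrier in electronic energy above the minimum at the reactant end of the path in the gas phase is 41.4 kcal/mol at B3LYP-D3(BJ)/def2-SVP, 38.3 kcal/mol at B3LYP-D3(BJ)/6-31G(d), 37.5 kcal/mol at M06-2X/6-31G(d), 40.3 kcal/mol at PBE0-D3(BJ)/def2-SVP and 37.3 kcal/mol at PBE0-D3(BJ)/def2-TZVP. The blind forecast of 37.0 kcal/mol for the barrier in electronic energy above the minimum at the reactant end of the path at PBE0-D3(BJ)/def2-TZVP//B3LYP-D3(BJ)/def2-SVP in the gas phase came out 0.3 kcal/mol too low, which counts as a hit.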